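`C[C@@H:2]1[O:8][CH:6]=[C:7]1c1ccncc1`

Which bonds among C2, C7, C6 and O8 have to be made and broken in `C[C@@H:2]1[O:8][CH:6]=[C:7]1c1ccncc1>>C/[CH:2]=[C:7](\c1ccncc1)[CH:6]=[O:8]`?

The step drawn here, read from left to right, is a four-electron ring opening of a 2H-oxete.

O8-C2 breaks. No bond forms between atoms that were apart in the reactant.

What is the reactant? It is a four-membered ring of three carbons and one oxygen, with one carbon-carbon double bond in the ring.

What sits on each ring atom? C2 bears a methyl group and a hydrogen, and it is the stereocentre of the molecule. O8 bears nothing beyond its two ring bonds. C6 bears a hydrogen. C7 bears a pyridine ring, joined through the carbon para to the nitrogen.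

What does the product look like? It is an acyclic unsaturated aldehyde. O8-C6 rises to a double bond, and C6 with its hydrogen and O8 makes up the aldehyde group. C6-C7 drops to a single bond. C7-C2 rises to a double bond, and across it the methyl group and the pyridine ring stand on the same side as drawn. C2 is a stereocentre no longer.

The level is B3LYP-D3(BJ)/def2-SVP throughout, and the kind of energy is electronic; every barrier is taken from the reactant at its lowest located minimum; every structure stays as optimised in the gas phase; a solvent model changes the energy alone.

This step has a barrier of 23.1 kcal/mol in the gas phase and one of 22.2 kcal/mol in a conductor-like polarizable continuum model of toluene: a change of -0.9 kcal/mol.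

Taking the 318 counted steps of the class together, this change of medium moves the barrier by -0.9 kcal/mol in the median; -1.3 kcal/mol to -0.4 kcal/mol covers eight of ten steps; this step, itself counted, lies within that span.

If a further step of this class is in question, its barrier in the gas phase less 0.9 kcal/mol stands for the one in the conductor-like model of toluene, the margin being 0.5 kcal/mol (so far does the span reach from its median); the margin is on the shift alone, not on how true the continuum model is; more than half of the median shift is margin here (0.5 kcal/mol of 0.9 kcal/mol): the direction carries to a further step, the size much less so.

For the step at hand, 23.1 kcal/mol less 0.9 kcal/mol gives 22.2 kcal/mol, the very value computed in the conductor-like model of toluene, to the tenth; with nothing taken off the gap would be 0.9 kcal/mol.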